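Seeing `CO[CH:9]=[C:4]=O.CC(C)[CH:2]=[C:6]=O>>CO[C@H:9]1[C:4](=O)[C@H:2](C(C)C)[C:6]1=O` on our board, the forecaster reasoned that the two new bonds should not grow at one pace. Let us read the drawing slowly before we follow that thought any further. The step drawn here, read from left to right, is a [2+2] cycloaddition of two ketenes to a cyclobutane-1,3-dione. Partner A is `CO[CH:9]=[C:4]=O`, which bears C4 and C9, and partner B is `CC(C)[CH:2]=[C:6]=O`, which bears C2 and C6. Each molecule on the left has a carbon-carbon double bond running straight into a carbonyl group. The product is a four-membered ring that carries two carbonyl groups. Two bonds form, C9-C6 and C4-C2. The methoxy group stands on C9 and the isopropyl group stands on C2, while C4 and C6 are the carbonyl carbons.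

Now we go back to the forecaster and its line of thought. It pictured one ketene as the nucleophile through its terminal carbon and the other as the electrophile through its central carbon. The forecaster reasoned that the substituents would decide which bond leads. It mistakenly held that the methoxy group should push electron density onto C9 and so make that carbon the stronger nucleophilic end of the pair, whereas such a π donor pushes density towards the far carbon, C4. The same donation, the forecaster thought, should make C4 a poorer electrophile. The isopropyl group was thought to donate only mildly, so C6 should stay a good electrophile. The forecaster concluded that C9-C6 should form first and be short at the saddle point, and that C4-C2 should still be long with only a weak interaction. The forecaster judged that the transition state should sit centrally on the path. It reasoned that the two ketenes would have to twist on their way up from the complex, and that this twisting should keep the barrier from being a trivial one.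

We leave those expectations on the left of the board and turn to the calculation on the right. We start from the saddle point itself, which comes with a single imaginary frequency of 245i cm-1. How far apart are the two atoms of the first new contact? The optimised structure has C9-C6 at 1.76 Å at the transition state. The forecast of 1.95 Å for C9-C6 is 0.19 Å longer than the calculated value. Across the other side of the forming ring we read C4-C2 at 2.74 Å. The forecast of 2.75 Å for C4-C2 is 0.01 Å longer than the calculated value and counts as a hit. For scale, we write beside these C9-C6 at 1.55 Å at the product end of the path and C4-C2 at 1.54 Å.

Lengths alone leave us wanting a second measure, and bond orders are Wiberg bond orders in the IAO basis and charges are IAO charges, at B3LYP-D3(BJ)/def2-SVP. On the board go a C9-C6 bond order of 0.60 at the transition state and a C4-C2 bond order of 0.12. Beside them we put a C9-C4 bond order of 1.20 and a C2-C6 bond order of 1.49. C9-C6 stands at 66% of its change in bond order, and C4-C2 stands at 12% of its change in bond order. The two forming bonds have made 39% of their change in bond order on average. The blind forecast that the transition state would be central does not hold: the saddle point is early.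

What about the charge on each partner at this point? Partner A has given up 0.39 e of charge at the transition state, and partner B has taken up 0.39 e of charge at the transition state. The orbitals of the separate partners go up next to that. The gap from the HOMO of partner B to the LUMO of partner A at B3LYP-D3(BJ)/def2-SVP, 4.6 eV, is smaller than the gap from the HOMO of partner A to the LUMO of partner B at B3LYP-D3(BJ)/def2-SVP, 5.2 eV.

Energies are the remaining column on our board, and what follows is free energy (low modes after Grimme, 1 M) at ωB97M-V/def2-TZVP on geometries from B3LYP-D3(BJ)/def2-SVP in the gas phase wherever nothing else is named, with each barrier counted from the complex of the two partners. We begin with what it costs to bend each partner. The electronic distortion energy of partner B at B3LYP-D3(BJ)/def2-SVP in the gas phase, 25.6 kcal/mol, is larger than that of partner A, 10.3 kcal/mol. For the step from end to end we note a -25.3 kcal/mol reaction energy in free energy (low modes after Grimme, 1 M) between the minima at the two ends of the path at ωB97M-V/def2-TZVP//B3LYP-D3(BJ)/def2-SVP in the gas phase.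

How high, then, is the climb from the complex? With the saddle point and the minima on both sides kept as optimised at B3LYP-D3(BJ)/def2-SVP, the barrier in free energy (low modes after Grimme, 1 M) above the complex of the two partners in the gas phase comes to 21.1 kcal/mol at B3LYP-D3(BJ)/def2-SVP, 21.0 kcal/mol at B3LYP-D3(BJ)/def2-TZVP, 17.6 kcal/mol at PBE0-D3(BJ)/def2-SVP, 22.0 kcal/mol at ωB97X-D/def2-SVP and 21.9 kcal/mol at ωB97M-V/def2-TZVP. The blind forecast of 26.0 kcal/mol for the barrier in free energy (low modes after Grimme, 1 M) above the complex of the two partners at ωB97M-V/def2-TZVP//B3LYP-D3(BJ)/def2-SVP in the gas phase lies 4.1 kcal/mol over the calculated value.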